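Start with what sits where. In the furan `c1ccc(-[c:9]2[cH:7][cH:4]o[cH:5]2)cc1` a phenyl group hangs on C9, and C9 is bonded to C5 and C7. C5 and C4 are the two ring carbons that carry the ring oxygen; each bears a hydrogen, C5 has the phenyl-bearing C9 beside it, and C4 has C7. The aldehyde `[O:3]=[CH:8]C(F)F` has a difluoromethyl group on its carbonyl carbon, C8. The whole change as drawn is `c1ccc(-[c:9]2[cH:7][cH:4]o[cH:5]2)cc1.FC(F)[CH:8]=[O:3]>>FC(F)[C@@H:8]1[C@H:5]2O[C@H:4]([CH:7]=[C:9]2c2ccccc2)[O:3]1`

Two bonds form: C5-C8 and C4-O3. C8-O3 drops to a single bond, C5-C9 and C7-C4 each drop to a single bond, and C9-C7 rises to a double bond. The step drawn here, read from left to right, is a hetero-Diels-Alder reaction of a diene with a heterodienophile. At the saddle point the reacting atoms form a ring of six atoms, and the shape is endo.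

The saddle point and the minima on both sides were optimised at B3LYP-D3(BJ)/def2-SVP; each other level here is a single point on those structures. How high is the barrier at the level of the optimisation, and what is the reaction energy? How far does each other level shift that barrier?

Here the level is B3LYP-D3(BJ)/def2-SVP in the gas phase, energies are told in electronic energy and a barrier is measured from the separated molecules, save where something else is named. The calculation puts the step at a barrier that comes to 11.9 kcal/mol above the separated molecules, in electronic energy at B3LYP-D3(BJ)/def2-SVP in the gas phase. Beside it stands a -4.3 kcal/mol reaction energy between the separate, relaxed molecules of the two sides, in electronic energy at B3LYP-D3(BJ)/def2-SVP in the gas phase.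

Take B3LYP/def2-SVP now, with the basis set unchanged. The step carries a barrier that comes to 19.7 kcal/mol above the separated molecules, in electronic energy at B3LYP/def2-SVP//B3LYP-D3(BJ)/def2-SVP in the gas phase. Across the whole step there is a 3.2 kcal/mol reaction energy between the separate, relaxed molecules of the two sides, in electronic energy at B3LYP/def2-SVP//B3LYP-D3(BJ)/def2-SVP in the gas phase. From B3LYP-D3(BJ)/def2-SVP to B3LYP/def2-SVP//B3LYP-D3(BJ)/def2-SVP the barrier, counted from the separated molecules, rises by 7.8 kcal/mol; both barriers are in electronic energy in the gas phase.

Change the basis set next, to B3LYP-D3(BJ)/6-31G(d). This single point shows a barrier that comes to 10.3 kcal/mol above the separated molecules, in electronic energy at B3LYP-D3(BJ)/6-31G(d)//B3LYP-D3(BJ)/def2-SVP in the gas phase. For the two sides it has a -6.7 kcal/mol reaction energy between the separate, relaxed molecules of the two sides, in electronic energy at B3LYP-D3(BJ)/6-31G(d)//B3LYP-D3(BJ)/def2-SVP in the gas phase. From B3LYP-D3(BJ)/def2-SVP to B3LYP-D3(BJ)/6-31G(d)//B3LYP-D3(BJ)/def2-SVP the barrier, counted from the separated molecules, falls by 1.6 kcal/mol; both barriers are in electronic energy in the gas phase.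

The same basis set serves B3LYP/6-31G(d). Here the step has a barrier that comes to 18.1 kcal/mol above the separated molecules, in electronic energy at B3LYP/6-31G(d)//B3LYP-D3(BJ)/def2-SVP in the gas phase. Its two sides stand at a 0.8 kcal/mol reaction energy between the separate, relaxed molecules of the two sides, in electronic energy at B3LYP/6-31G(d)//B3LYP-D3(BJ)/def2-SVP in the gas phase. From B3LYP-D3(BJ)/def2-SVP to B3LYP/6-31G(d)//B3LYP-D3(BJ)/def2-SVP the barrier, counted from the separated molecules, rises by 6.2 kcal/mol; both barriers are in electronic energy in the gas phase.

Another name enters with M06-2X/6-31G(d). The saddle point then lies at a barrier that comes to 12.1 kcal/mol above the separated molecules, in electronic energy at M06-2X/6-31G(d)//B3LYP-D3(BJ)/def2-SVP in the gas phase. With it goes a -11.4 kcal/mol reaction energy between the separate, relaxed molecules of the two sides, in electronic energy at M06-2X/6-31G(d)//B3LYP-D3(BJ)/def2-SVP in the gas phase. From B3LYP-D3(BJ)/def2-SVP to M06-2X/6-31G(d)//B3LYP-D3(BJ)/def2-SVP the barrier, counted from the separated molecules, moves by 0.2 kcal/mol: the two values count as about the same; both barriers are in electronic energy in the gas phase.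

The remaining level is B3LYP-D3(BJ)/def2-TZVP. The same saddle point now gives a barrier that comes to 16.3 kcal/mol above the separated molecules, in electronic energy at B3LYP-D3(BJ)/def2-TZVP//B3LYP-D3(BJ)/def2-SVP in the gas phase. The two sides come with a 1.2 kcal/mol reaction energy between the separate, relaxed molecules of the two sides, in electronic energy at B3LYP-D3(BJ)/def2-TZVP//B3LYP-D3(BJ)/def2-SVP in the gas phase. From B3LYP-D3(BJ)/def2-SVP to B3LYP-D3(BJ)/def2-TZVP//B3LYP-D3(BJ)/def2-SVP the barrier, counted from the separated molecules, rises by 4.4 kcal/mol; both barriers are in electronic energy in the gas phase. Outside that comparison, ωB97M-V/def2-TZVP, which benchmarks usually find more accurate, gives this step a barrier of 15.2 kcal/mol and a reaction energy of -6.9 kcal/mol on the same geometries. In electronic energy the step is therefore downhill, not uphill.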